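`CO[C@H:3]1[C:6](=O)[CH:7]=[C:9]1c1cccc(C#N)c1>>CO/[CH:3]=[C:9](/c1cccc(C#N)c1)[CH:7]=[C:6]=O`

`CO[C@@H:3]1[C:6](=O)[CH:7]=[C:9]1O[Si](C)(C)C>>CO/[CH:3]=[C:9](/O[Si](C)(C)C)[CH:7]=[C:6]=O`

One class holds both reactions shown: taken from left to right as drawn, either one is an electrocyclic ring opening of a cyclobutenone to a vinylketene.

In both the 3-cyanophenyl member and the trimethylsiloxy member, the left-hand side is a four-membered ring of C3, C6, C7 and C9: C3 carries a methoxy group and a hydrogen, C6 is the carbonyl carbon, C7 carries a hydrogen, and C7 and C9 share the ring's double bond. The right-hand side of each is an open chain running C3, C9, C7, C6, with the methoxy group at one end on C3 and the carbonyl oxygen at the other end on C6. The bond changes are the same in both members. The C6-C3 bond breaks, and the ring is gone. The C9-C3 bond rises to a double bond. The C6-C7 bond rises to a double bond. The C7-C9 bond drops to a single bond.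

The one group changed is the substituent on C9. In the 3-cyanophenyl member, C9 carries a benzene ring through a ring carbon, with the cyano group at the meta position; in the trimethylsiloxy member, C9 carries an oxygen bound to a silicon with three methyl groups. On the left-hand side the group sits on C9, an atom of the C7-C9 double bond and a direct neighbour of C3, one end of the bond that breaks. On the right-hand side it stands on that same atom, C9, where the C9-C3 double bond meets the C7-C9 single bond.

The same structures, those optimised in the gas phase, are used in both media; either member's reaction energy is a difference between the reactant and the product, each at its lowest located minimum: right-hand side less left-hand side; lower means more negative or less positive, and a lower member is named only where the two differ by more than 1.0 kcal/mol; only the medium changes; the reaction energies stay electronic and at B3LYP-D3(BJ)/def2-SVP.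

In the gas phase the 3-cyanophenyl member shows a reaction energy of -5.2 kcal/mol, the trimethylsiloxy member one of 3.7 kcal/mol: a difference of 8.9 kcal/mol, and the 3-cyanophenyl member lies lower.

The reaction energies in a conductor-like polarizable continuum model of toluene are -4.2 kcal/mol (the 3-cyanophenyl member) and 4.7 kcal/mol (the trimethylsiloxy member); the two differ by 8.9 kcal/mol, with the 3-cyanophenyl member the lower.

Subtracting the 3-cyanophenyl member's reaction energy from the trimethylsiloxy member's gives the energy of a formal exchange: the trimethylsiloxy member's reaction forwards, the 3-cyanophenyl member's backwards.

The 3-cyanophenyl member's reaction energy shifts by +1.0 kcal/mol between the gas phase and the conductor-like model of toluene; the trimethylsiloxy member's shifts by +1.0 kcal/mol; the difference is +8.9 kcal/mol both times: unchanged to the tenth.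

From 256 reactions of this class 275 pairs were formed and counted: signs aside, the median is 1.0 kcal/mol for a reaction energy's shift and 0.3 kcal/mol for a difference's change, and 0.5 kcal/mol bounds the change in eight pairs out of ten; for the 198 pairs that can be ranked in the gas phase, the ranking in the conductor-like model of toluene is the same in 188, reversed in none and too close to call in 10; that count includes this pair.

For one more pair from the class, estimate the difference in the conductor-like model of toluene by the one in the gas phase; eight times out of ten the two lie within 0.5 kcal/mol; of the 198 ranked pairs the ranking survives in 188; for a single reaction energy the median shift is 1.0 kcal/mol, two times the difference's 0.3 kcal/mol or more; the counts compare one setting with the other and give no verdict on the continuum model.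

In this pair the difference is the same to the tenth at both settings, within the rule's 0.5 kcal/mol; and the 3-cyanophenyl member keeps the lower reaction energy from the gas phase to the conductor-like model of toluene.

How often such an estimate holds was counted on some computed cases of the class; for further cases it may hold less often.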